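Two bonds have to be made in `COC(=O)[C:3](C#N)=[N+:8]=[N-:5].CC[CH:9]=[S:4]>>CC[C@@H:9]1[N:5]=[N:8][C@@:3](C#N)(C(=O)OC)[S:4]1`: C3-S4 and N5-C9. Take nothing on trust, and begin with what the drawing really shows. C3 carries the ester group and the cyano group, and it is double-bonded to N8, which bears the positive formal charge. N5 stands at the end of that chain with the negative formal charge. On the other side, S4 is double-bonded to C9, and C9 carries an ethyl group and one hydrogen. Read across the arrow, C3-N8 drops to a single bond and S4-C9 drops to a single bond. N8 and N5 are drawn doubly bonded on both sides. The drawn product is a ring of five atoms, in which S4 links C3 to C9 and the two nitrogens form the other link.

As drawn, from left to right, this step is a 1,3-dipolar cycloaddition of a diazo compound to a thiocarbonyl group.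

A drawing of the two ends is silent on the ground between them, so each claim about that ground needs a number behind it. Any talk of progress needs a yardstick: bond orders are Wiberg bond orders in the IAO basis and charges are IAO charges. Where does the transition state lie? The transition state lies at 47% of the stretch of the path in which the bonds change. Does that make it early or late? Early or late is judged here by the bond orders: on average the two forming bonds have come 37% of their way at the transition state (early under 40%, late over 60%), which makes it early; the place on the way, in per cent of the stretch, is a second measure.

Energies need their terms stated as well: energies are given in electronic energy at B3LYP-D3(BJ)/def2-SVP in the gas phase and a barrier is counted from the complex of the two partners, unless something else is named. How high is the pass that the system has to cross? The calculation finds a barrier of 15.3 kcal/mol above the complex of the two partners, in electronic energy at B3LYP-D3(BJ)/def2-SVP in the gas phase. A second level gives a barrier of 17.5 kcal/mol above the complex of the two partners, in electronic energy at ωB97M-V/def2-TZVP//B3LYP-D3(BJ)/def2-SVP in the gas phase.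

A barrier alone leaves the atoms out of the account, so go back to them. How long are C3-S4 and N5-C9 on the way through, and what order does each bond carry? 50% into the stretch of the path in which the bonds change, the electronic energy at B3LYP-D3(BJ)/def2-SVP in the gas phase stands at 15.2 kcal/mol above the complex of the two partners; C3-S4 is 2.43 Å long (bond order 0.36), N5-C9 is 2.03 Å long (0.45). Then the same two contacts again: what do C3-S4 and N5-C9 look like on the far side of the pass? 96% into that stretch the energy stands at -6.5 kcal/mol; C3-S4 is 2.02 Å long (bond order 0.84), N5-C9 is 1.50 Å long (0.97).

From the point at 96% of that stretch the energy has 5.0 kcal/mol yet to fall to the minimum at the product end of the path. For the whole step the calculation gives a reaction energy that comes to -11.5 kcal/mol between the minima at the two ends of the path, in electronic energy at B3LYP-D3(BJ)/def2-SVP in the gas phase. This step's reaction energy is better taken from ωB97M-V/def2-TZVP, which on the same geometries gives -19.3 kcal/mol.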